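The bonds we have to make and break stand in one line on the board: `Fc1cccc([CH2:8][OH:9])c1.CC/[CH:5]=[N:1]/C>>Fc1cccc([CH:8]=[O:9])c1.CC[CH2:5][NH:1]C`. H8-C5 and H9-N1 form, while H8-C8 and O9-H9 break. So H8 travels from C8 to C5, and H9 travels from O9 to N1. C8 is bonded to O9 and to a fluorinated benzene ring; C5 carries an ethyl group and N1 carries a methyl group. In the same step, C8-O9 rises to a double bond and C5-N1 drops to a single bond.

As drawn, from left to right, this step is an uncatalysed transfer of two hydrogens from an alcohol to an imine.

What do we call the height of this step? Which energy goes on the board, and counted from where? One saddle point stands behind all the numbers we write next, and we take them in turn.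

We need a convention to start with: unless something else is named, an energy here is an electronic energy at ωB97M-V/def2-TZVP on geometries from B3LYP-D3(BJ)/def2-SVP in the gas phase and a barrier is counted from the separated molecules. For our saddle point that convention leads to a barrier that comes to 25.7 kcal/mol in electronic energy above the separated molecules at ωB97M-V/def2-TZVP//B3LYP-D3(BJ)/def2-SVP in the gas phase. This is our reference entry, and each entry beneath it changes the kind of energy.

Zero-point energy comes next on the board, and the calculation has a barrier that comes to 23.8 kcal/mol in electronic energy with zero-point energy above the separated molecules at ωB97M-V/def2-TZVP//B3LYP-D3(BJ)/def2-SVP in the gas phase. The enthalpy of activation is the enthalpy difference between the transition state and the starting molecules, that is, the electronic difference corrected for zero-point and thermal energy. For our step we write a barrier that comes to 23.2 kcal/mol in enthalpy above the separated molecules at ωB97M-V/def2-TZVP//B3LYP-D3(BJ)/def2-SVP in the gas phase.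

Then we go to free energy with all modes taken as harmonic, where the calculation places a barrier that comes to 36.5 kcal/mol in free energy (harmonic, 1 atm) above the separated molecules at ωB97M-V/def2-TZVP//B3LYP-D3(BJ)/def2-SVP in the gas phase. Treating the low modes after Grimme, the same saddle point carries a barrier that comes to 37.4 kcal/mol in free energy (low modes after Grimme, 1 atm) above the separated molecules at ωB97M-V/def2-TZVP//B3LYP-D3(BJ)/def2-SVP in the gas phase.

What of the standard state? For the harmonic free energy we now write a barrier that comes to 34.6 kcal/mol in free energy (harmonic, 1 M) above the separated molecules at ωB97M-V/def2-TZVP//B3LYP-D3(BJ)/def2-SVP in the gas phase. With the low modes after Grimme, the board carries a barrier that comes to 35.6 kcal/mol in free energy (low modes after Grimme, 1 M) above the separated molecules at ωB97M-V/def2-TZVP//B3LYP-D3(BJ)/def2-SVP in the gas phase.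

Where does the step lead, once both hydrogens have moved across? The step shows a 0.2 kcal/mol reaction energy in electronic energy between the minima at the two ends of the path at ωB97M-V/def2-TZVP//B3LYP-D3(BJ)/def2-SVP in the gas phase. The path shows a -0.7 kcal/mol reaction energy in electronic energy between the minima at the two ends of the path at B3LYP-D3(BJ)/def2-SVP in the gas phase.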